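`C/[N:9]=[N+:4](\C)[N-:5]C(=O)C(F)(F)F.C/[CH:7]=[CH:8]/C>>C[N:9]1[N:4](C)[N:5](C(=O)C(F)(F)F)[C@@H:8](C)[C@@H:7]1C`

`C/[N:9]=[N+:4](\C)[N-:5]C(=O)C(F)(F)F.C/[CH:7]=[CH:8]/CC#N>>C[N:9]1[N:4](C)[N:5](C(=O)C(F)(F)F)[C@H:8](CC#N)[C@H:7]1C`

The pair shown is made of two reactions of a single class: each time, from left to right as drawn, a 1,3-dipolar cycloaddition of an azimine to an alkene.

One group is changed between the two drawings: the methyl group on C8 in the methyl member is a cyanomethyl group in the cyanomethyl member, that is, a methylene carbon carrying a cyano group.

On the left-hand side of each reaction I have two separate molecules. The first is the same for both members: a chain of three nitrogens, N9, N4 and N5, with a methyl group on N9, a methyl group on N4 and a trifluoroacetyl group on N5. N4 carries a formal positive charge and N5 a formal negative charge. The second is the alkene, with its double bond at C7-C8 and a methyl group on C7.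

The right-hand side is one molecule, with a five-membered ring and no formal charges. The ring runs N9, N4, N5, C8, C7 and back to N9. For both members, two bonds form that the left-hand side lacks, N9-C7 and N5-C8. The double bonds are gone: N9-N4 drops to a single bond, and C7-C8 drops to a single bond.

The changed group sits directly on C8, an atom whose bonds change, on both sides of the arrow. On the left C8 is an alkene carbon; on the right it is a ring carbon bonded to N5. In the cyanomethyl member, the cyano group stands one carbon away from C8.

Reactants and products keep the structures optimised at B3LYP-D3(BJ)/def2-SVP, where their harmonic frequencies are computed as well; both reaction energies are defined alike: the difference between the separate, relaxed molecules of the two sides, with the left-hand side subtracted; which member has the lower, that is the more negative, reaction energy is said only for differences above 1.0 kcal/mol; the reaction energies compared come from the single level B3LYP-D3(BJ)/def2-SVP, for the gas phase; in the zero-point-corrected energy each molecule's electronic energy is raised by the zero-point energy of its harmonic vibrations.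

The methyl member has a reaction energy of -38.2 kcal/mol in electronic energy, the cyanomethyl member one of -49.3 kcal/mol, so that the cyanomethyl member lies 11.1 kcal/mol lower.

In the zero-point-corrected energy, -33.5 kcal/mol is computed as the reaction energy of the methyl member, -44.4 kcal/mol as that of the cyanomethyl member, so that the cyanomethyl member lies 10.9 kcal/mol lower.

The cyanomethyl member's reaction energy less the methyl member's equals the energy of an exchange on paper, in which the cyanomethyl member's reaction runs forwards and the methyl member's backwards.

From electronic energy to the zero-point-corrected energy, +4.7 kcal/mol is the shift of the methyl member's reaction energy and +4.9 kcal/mol that of the cyanomethyl member's; that takes the difference from -11.1 kcal/mol to -10.9 kcal/mol: a change of 0.2 kcal/mol.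

In this class, where 300 pairs of 222 reactions are counted, the median sizes are 4.7 kcal/mol for the shift of a reaction energy and 0.2 kcal/mol for the change of a difference; in eight pairs out of ten the change stays at 0.4 kcal/mol or less; 235 pairs can be ranked in electronic energy, and in the zero-point-corrected energy the ranking is unchanged in 228, reversed in none and lost, as too close, in 7; this pair is one of the pairs counted for the class.

If a further pair from the class is to be judged, the difference in electronic energy is kept as the estimate in the zero-point-corrected energy, with 0.4 kcal/mol either way covering eight cases out of ten; the lower member stays the lower in 228 of 235 pairs that can be ranked; one reaction energy alone shifts by 4.7 kcal/mol in the median, at least double the 0.2 kcal/mol of a difference; what is measured is the change of the kind of energy, not the error of the harmonic treatment.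

This pair's own difference changes by 0.2 kcal/mol between the two settings, within the rule's 0.4 kcal/mol; and the cyanomethyl member keeps the lower reaction energy from electronic energy to the zero-point-corrected energy.

How often such an estimate holds was counted on some computed cases of the class; for further cases it may hold less often.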